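This case opens with the frontier orbital energies of the two partners in the reaction as drawn, `COc1ccccc1C[C:7]#[CH:5].C[S:6][OH:2]>>COc1ccccc1C/[CH:7]=[CH:5]/[S@@:6](C)=[O:2]`. The step drawn here, read from left to right, is a syn addition of a sulfenic acid to an alkyne over five centres, giving the vinyl sulfoxide. Partner A is `[CH:5]#[C:7]Cc1ccccc1OC`, which bears C5 and C7, and partner B is `C[S:6][OH:2]`, which bears O2, H2 and S6. On the occupied side, the calculation places the HOMO of partner A at -6.1 eV at B3LYP-D3(BJ)/def2-SVP and the HOMO of partner B at -6.1 eV at B3LYP-D3(BJ)/def2-SVP. The empty orbitals are the LUMO of partner A at -0.3 eV at B3LYP-D3(BJ)/def2-SVP and the LUMO of partner B at -0.1 eV at B3LYP-D3(BJ)/def2-SVP. Across the pair, the two possible crossings are a gap of 6.0 eV from the HOMO of partner A to the LUMO of partner B at B3LYP-D3(BJ)/def2-SVP and a gap of 5.8 eV from the HOMO of partner B to the LUMO of partner A at B3LYP-D3(BJ)/def2-SVP.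

The drawing supplies the rest of the starting point. C5 is the terminal carbon of the triple bond and keeps its hydrogen, while C7 bears the methylene group that leads to the methoxy-substituted benzene ring. S6 bears a methyl group and O2, and O2 bears H2. Two bonds form, C7-H2 and C5-S6, and one breaks, O2-H2. The triple bond C7-C5 becomes a double bond, and S6 ends doubly bound to O2.

The bond orders are of Wiberg's kind, in the IAO basis and the charges are IAO charges, at B3LYP-D3(BJ)/def2-SVP. How far has each bond come at the saddle point, and which partner gives up charge on the way there?

The optimised transition state has 1.43 Å for C7-H2 and 2.35 Å for C5-S6 and 1.18 Å for O2-H2 at the transition state. On the path, the oxygen-bound hydrogen starts with O2-H2 measuring 0.98 Å at the reactant end of the path, and the new bonds end with C7-H2 measuring 1.10 Å at the product end of the path and C5-S6 measuring 1.81 Å. C7-H2 has made 39% of its change in bond order at the transition state, and O2-H2 has made 40% of its change in bond order. O2-H2 and C7-H2 are about equally far along at the transition state, and along the path O2-H2 and C7-H2 change together. For the bond to sulfur, C5-S6 has made 46% of its change in bond order at the transition state. On average the three forming and breaking bonds stand at 41% of their change in bond order. This is a central transition state, with a synchronicity of 0.95 at the transition state. The path has a single stage.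

As for the electrons, partner B has given up 0.16 e of charge at the transition state, and partner A has taken up 0.16 e of charge at the transition state. The sulfur atom shows a charge of 0.33 e on S6 at the reactant end of the path and a charge of 0.63 e on S6 at the transition state. The alkyne carbon that receives the hydrogen shows a charge of -0.02 e on C7 at the reactant end of the path and a charge of -0.16 e on C7 at the transition state.

What does it cost to reach this geometry, and where does the step end? The setting, unless another is named: electronic energy, ωB97M-V/def2-TZVP//B3LYP-D3(BJ)/def2-SVP, the gas phase, with a barrier measured from the complex of the two partners. Bending the partners into shape is the price of the saddle point: the electronic distortion energy of partner B at B3LYP-D3(BJ)/def2-SVP in the gas phase, 21.0 kcal/mol, is larger than that of partner A, 18.8 kcal/mol. Set against this stands an electronic interaction energy of -31.6 kcal/mol between the two distorted partners at the transition state at B3LYP-D3(BJ)/def2-SVP in the gas phase. The climb itself comes out as a barrier that comes to 23.8 kcal/mol above the complex of the two partners, in electronic energy at ωB97M-V/def2-TZVP//B3LYP-D3(BJ)/def2-SVP in the gas phase. The step closes with a reaction energy that comes to -22.4 kcal/mol between the minima at the two ends of the path, in electronic energy at ωB97M-V/def2-TZVP//B3LYP-D3(BJ)/def2-SVP in the gas phase.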